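`C/C(N)=[C:3](N)/[C:5]([OH:2])=[CH:9]\C`

Note to self: read the drawing before anything else. C3 bears an amino group and is double-bonded to a carbon with a methyl group and a second amino group, C5 bears the hydroxyl oxygen O2, and C9 bears a methyl group and one hydrogen: `C/C(N)=[C:3](N)/[C:5]([OH:2])=[CH:9]\C>>[H]/[O+:2]=[C-:5]\[CH:9](C)/[C:3](N)=C(/C)N`. The bonds that change in this step: a carbon-carbon bond forms, a carbon-carbon bond breaks, a carbon-oxygen single bond becomes a double bond and a carbon-carbon double bond becomes a single bond; the members of its class, steps that start from one molecule, drawn from a public data set and recomputed here, share this pattern. The class takes in which changing bonds share an atom and leaves out all else in a structure; in size the members go up to 10 non-hydrogen atoms. The reactant is an uncharged open chain of six carbons with two double bonds, one on each side of the C5-C3 bond. C5-C3 breaks and C3-C9 forms, so C3 and its double bond end up on C9 in place of C5. C5-C9 drops to a single bond and C5-O2 rises to a double bond. In the product C9 is a saturated carbon bearing hydrogen, methyl, C3 and C5. C5 has two neighbours, C9 and O2, and is drawn with a formal negative charge; O2, with its hydrogen, is drawn with a formal positive charge. In the calculation the saddle point has C3, C5 and C9 in a three-membered ring, with O2 outside it. The two barriers are taken from the minimum at the reactant end of the path; one level serves throughout, B3LYP-D3(BJ)/def2-SVP in the gas phase, for geometries and harmonic frequencies too; in this class one molecule passes through the saddle point. To the electronic barrier is added the change in zero-point energy, the energy that a molecule's vibrations keep even at absolute zero. For this step the calculation gives 64.5 kcal/mol in electronic energy and 62.2 kcal/mol with zero-point energy: its correction is -2.3 kcal/mol. In the 65 steps counted for this class the median correction is -1.9 kcal/mol, four in five from -2.5 kcal/mol to -1.4 kcal/mol; this step's correction lies inside that range. For a further step of the class: its electronic barrier less 1.9 kcal/mol, margin 0.6 kcal/mol: enough in at least four of five counted steps. What the median correction gives here, 62.6 kcal/mol, misses the computed 62.2 kcal/mol by 0.4 kcal/mol: inside the margin.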